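`C/[N+:6]([O-:4])=[CH:3]/C1CC1.C/[CH:9]=[CH:8]\OC(F)(F)F`

Both reactions start from the same molecule, `C/[N+:6]([O-:4])=[CH:3]/C1CC1`, with a methyl group on N6, a cyclopropyl group on C3, a formal positive charge on N6 and a formal negative charge on O4. Both partners of this molecule are alkenes with a methyl group on C9, and in both reactions the same two new bonds, C3-C9 and O4-C8, close a five-membered ring. For the trifluoromethoxy member the whole reaction is drawn as `C/[N+:6]([O-:4])=[CH:3]/C1CC1.C/[CH:9]=[CH:8]\OC(F)(F)F>>C[N:6]1[O:4][C@H:8](OC(F)(F)F)[C@H:9](C)[C@H:3]1C1CC1`. C3-N6 and C9-C8 are drawn double in the starting materials, and each drops to a single bond in the product.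

The one change is the group on C8. The trifluoromethoxy member uses `C/[CH:9]=[CH:8]\OC(F)(F)F`, where the group is joined to C8 through an oxygen atom. The trifluoromethyl member uses `C/[CH:9]=[CH:8]\C(F)(F)F`, where it is joined through a carbon atom. That group sits directly on an atom that gains a bond, and its neighbour C9 gains the other one.

A chemist making this swap has three questions. What happens to the barrier? Do the two new bonds grow any differently at the transition state? Where does the step end?

The energies come from the calculation, and what follows is electronic energy at ωB97M-V/def2-TZVP on geometries from B3LYP-D3(BJ)/def2-SVP in the gas phase, with each barrier counted from the separated molecules, wherever nothing else is named. For the swap of the two groups, the calculation has it that from the trifluoromethoxy member to the trifluoromethyl member the barrier in electronic energy above the separated molecules at ωB97M-V/def2-TZVP//B3LYP-D3(BJ)/def2-SVP in the gas phase goes down by 1.4 kcal/mol, from 15.9 kcal/mol to 14.5 kcal/mol.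

Now to each member's transition state. The bond to ask about at the group's own carbon is O4-C8, and then C3-C9 at its neighbour. Here bond orders are Wiberg bond orders in the IAO basis, at B3LYP-D3(BJ)/def2-SVP. Looking at these two bonds in each optimised structure, the two members are about the same in the mean share of their change in bond order that the two forming bonds have made, the share of its change in bond order that C3-C9 has made, the share of its change in bond order that O4-C8 has made and the synchronicity, all at the transition state.

At the end of the step, with the ring closed, the reaction energy in electronic energy between the separate, relaxed molecules of the two sides at ωB97M-V/def2-TZVP//B3LYP-D3(BJ)/def2-SVP in the gas phase for the trifluoromethoxy member, -40.0 kcal/mol, is lower than that for the trifluoromethyl member, -32.4 kcal/mol.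

Back at the barriers, the calculation on the geometries themselves has it that the barrier in electronic energy above the separated molecules at B3LYP-D3(BJ)/def2-SVP in the gas phase for the trifluoromethyl member, 7.9 kcal/mol, is lower than that for the trifluoromethoxy member, 9.7 kcal/mol.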